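The reaction `COCc1ccc[n:7]c1.C1C[CH:5]([Cl:2])C1>>COCc1ccc[n+:7]([CH:5]2CCC2)c1.[Cl-:2]` pairs a ring nitrogen with a ring carbon that bears chlorine. In `COCc1ccc[n:7]c1`, N7 is the nitrogen of a six-membered ring, carries no substituent and has two ring carbons as neighbours. A methoxymethyl group stands on a ring carbon separated from N7 by one further ring carbon. In `[Cl:2][CH:5]1CCC1`, C5 belongs to a four-membered ring and carries Cl2, one hydrogen and two ring methylene carbons. N7-C5 forms and C5-Cl2 breaks, and the two neutral molecules give the cation `COCc1ccc[n+](C2CCC2)c1` and the chloride anion `[Cl-]`.

The step drawn here, read from left to right, is a Menshutkin-type alkylation of an azine at nitrogen by an alkyl halide.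

The forecaster pictured N7 attacking C5 from the side opposite Cl2. It reasoned that the three spectator substituents on C5 would need to come roughly flat at the transition state. The compressed ring angle at C5 should make that flattening costly. The forecaster expected a barrier above that of an open-chain secondary chloride. The forecaster judged the methoxymethyl group to lower the donor strength of N7 only mildly. The forecaster thought of the nucleophile as an essentially ordinary pyridine. Chloride was thought to be a moderate leaving group. For the reaction energy, the forecaster expected two neutral molecules going to separate ions to end close to thermoneutral and slightly downhill in electronic energy. It expected the new bond to a ring carbon to add little stabilisation.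

Unless something else is named, an energy here is an electronic energy at ωB97M-V/def2-TZVP on geometries from B3LYP-D3(BJ)/ma-def2-SVP (with p functions on hydrogen) in a conductor-like polarizable continuum model of acetonitrile, and a barrier is counted from the separated molecules; the geometries were optimised in that medium too.

At the saddle point the calculation finds a barrier in electronic energy above the separated molecules at ωB97M-V/def2-TZVP//B3LYP-D3(BJ)/ma-def2-SVP (with p functions on hydrogen) in a conductor-like polarizable continuum model of acetonitrile that comes to 24.7 kcal/mol. The blind forecast of 31.0 kcal/mol for the barrier in electronic energy above the separated molecules at ωB97M-V/def2-TZVP//B3LYP-D3(BJ)/ma-def2-SVP (with p functions on hydrogen) in a conductor-like polarizable continuum model of acetonitrile came out 6.3 kcal/mol too high.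

The same saddle point carries a different number in each kind of energy, starting from the bare electronic energy. Zero-point energy is the vibrational energy that a molecule retains even in its lowest vibrational state. Including it gives a barrier in electronic energy with zero-point energy above the separated molecules at ωB97M-V/def2-TZVP//B3LYP-D3(BJ)/ma-def2-SVP (with p functions on hydrogen) in a conductor-like polarizable continuum model of acetonitrile that comes to 24.2 kcal/mol. Enthalpy comes next, with a barrier in enthalpy above the separated molecules at ωB97M-V/def2-TZVP//B3LYP-D3(BJ)/ma-def2-SVP (with p functions on hydrogen) in a conductor-like polarizable continuum model of acetonitrile that comes to 24.8 kcal/mol. Going from electronic energy to free energy (harmonic, 1 atm) at B3LYP-D3(BJ)/ma-def2-SVP (with p functions on hydrogen) in a conductor-like polarizable continuum model of acetonitrile raises the barrier, counted from the separated molecules, by 9.4 kcal/mol. The corresponding figure for the step is a barrier in free energy (harmonic, 1 atm) above the separated molecules at ωB97M-V/def2-TZVP//B3LYP-D3(BJ)/ma-def2-SVP (with p functions on hydrogen) in a conductor-like polarizable continuum model of acetonitrile that comes to 34.1 kcal/mol. Treatment of the low modes comes next, with a barrier in free energy (low modes after Grimme, 1 atm) above the separated molecules at ωB97M-V/def2-TZVP//B3LYP-D3(BJ)/ma-def2-SVP (with p functions on hydrogen) in a conductor-like polarizable continuum model of acetonitrile that comes to 36.3 kcal/mol. The last choice is the standard state, which brings a barrier in free energy (low modes after Grimme, 1 M) above the separated molecules at ωB97M-V/def2-TZVP//B3LYP-D3(BJ)/ma-def2-SVP (with p functions on hydrogen) in a conductor-like polarizable continuum model of acetonitrile that comes to 34.4 kcal/mol. The harmonic counterpart stands at a barrier in free energy (harmonic, 1 M) above the separated molecules at ωB97M-V/def2-TZVP//B3LYP-D3(BJ)/ma-def2-SVP (with p functions on hydrogen) in a conductor-like polarizable continuum model of acetonitrile that comes to 32.2 kcal/mol.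

The step has a -11.5 kcal/mol reaction energy in electronic energy between the separate, relaxed molecules of the two sides at ωB97M-V/def2-TZVP//B3LYP-D3(BJ)/ma-def2-SVP (with p functions on hydrogen) in a conductor-like polarizable continuum model of acetonitrile. The blind forecast of -4.0 kcal/mol for the reaction energy in electronic energy between the separate, relaxed molecules of the two sides at ωB97M-V/def2-TZVP//B3LYP-D3(BJ)/ma-def2-SVP (with p functions on hydrogen) in a conductor-like polarizable continuum model of acetonitrile came out 7.5 kcal/mol too high. The path ends with a -13.3 kcal/mol reaction energy in electronic energy between the minima at the two ends of the path at ωB97M-V/def2-TZVP//B3LYP-D3(BJ)/ma-def2-SVP (with p functions on hydrogen) in a conductor-like polarizable continuum model of acetonitrile. The same two minima also show a -20.9 kcal/mol reaction energy in electronic energy between the minima at the two ends of the path at B3LYP-D3(BJ)/ma-def2-SVP (with p functions on hydrogen) in a conductor-like polarizable continuum model of acetonitrile.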